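The question is this: for the step `C(#N)c1ncc(NC(N(c2c(OC)cc([N+]([O-])=O)c(Cl)[c:8]2)C[CH:7]=[CH2:5])=O)nc1>>O(c1c2N(C(Nc3cnc(cn3)C#N)=O)C[CH:7][CH2:5][c:8]2c(c([N+]([O-])=O)c1)Cl)C`, which bonds change, how long are they at the transition state, how high is the barrier and where does the step finish?

C8 is the aryl carbon drawn with the unpaired electron. One ring neighbour of C8 carries chlorine, and the nitro group stands on the next ring carbon beyond it. The other ring neighbour of C8 carries a nitrogen, and the methoxy group stands on the next ring carbon beyond that. This nitrogen bears two groups: a carbonyl group, linked through a second nitrogen to a pyrazine ring with a cyano group, and the allyl group. In the allyl group, C5 is the terminal methylene carbon and C7 is the inner carbon, joined to C5 by the drawn double bond.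

In the product, C5-C8 is the new bond, C5-C7 becomes a single bond, and the unpaired electron is drawn on C7. What happens here is an attack of an aryl radical on an allyl group that closes a six-membered ring.

How far apart are C5 and C8 at the transition state, and how long is C5-C7 there? The drawn double bond shows C5-C7 of length 1.32 Å at the reactant end. The calculation finds C5-C8 measuring 2.40 Å at the transition state, beside a C5-C7 distance of 1.34 Å in the transition structure. The closed ring carries a C5-C8 distance of 1.51 Å in the path's last minimum and a C5-C7 distance of 1.49 Å at the end of the path.

How high is the barrier to this closure, and where does the step finish? For the energies, barriers start from the minimum at the start of the path, as gas-phase free energy (low modes after Grimme, 298 K, 1 atm). The origin of both geometries and energies is a neural network potential, OrbMol v2. The ring closure has a barrier that comes to 2.0 kcal/mol. The step as drawn carries a reaction energy that comes to -39.9 kcal/mol from one end of the path to the other. The path started from one initial conformer. The potential imitates ωB97M-V with def2-TZVPD.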